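The bonds to be made and broken stand in `CN1[CH2:7][C:9](c2cccc(Cl)c2)=[C:5](C)[CH2:8]1>>Cn1[cH:7][c:9](-c2cccc(Cl)c2)[c:5](C)[cH:8]1.[H][H]`: H7-H8 forms, H7-C7 breaks and C8-H8 breaks. As drawn, from left to right, this step is a loss of dihydrogen from a five-membered ring (a 1,4-elimination across the ring).

The ring of the reactant has five atoms: the nitrogen, which carries a methyl group, then C7, C9, C5 and C8. C7 and C8 are both bonded to the nitrogen, and each gives up one hydrogen, H7 from C7 and H8 from C8. C9 and C5 are joined by the double bond of the drawing. C9 carries the chlorophenyl group and C5 a methyl group. The ring keeps its five atoms in the product `C[c:5]1[cH:8]n(C)[cH:7][c:9]1-c1cccc(Cl)c1`, and H7 and H8 leave as one molecule, `[H][H]`.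

The saddle point of this step and the minima on both sides were optimised at B3LYP-D3(BJ)/def2-SVP in the gas phase, and the other levels here are single points on those geometries. How high does the saddle point stand at the level of its own geometry? What do the other levels give for it, and how far does each stand from that number? What do they give for the reaction energy?

The level is B3LYP-D3(BJ)/def2-SVP in the gas phase and the energies are given in electronic energy, unless something else is named; a barrier is counted from the reactant at its lowest located minimum. For the loss of H7 and H8 from the ring, the calculation finds a barrier of 45.6 kcal/mol in electronic energy above the reactant at its lowest located minimum at B3LYP-D3(BJ)/def2-SVP in the gas phase. Two single-point levels share one basis set, and they come next. The first of this pair gives a barrier of 49.9 kcal/mol in electronic energy above the reactant at its lowest located minimum at B3LYP/6-31G(d)//B3LYP-D3(BJ)/def2-SVP in the gas phase. The second gives a barrier of 50.2 kcal/mol in electronic energy above the reactant at its lowest located minimum at M06-2X/6-31G(d)//B3LYP-D3(BJ)/def2-SVP in the gas phase. Two further levels carry basis sets of their own. The third single point gives a barrier of 49.8 kcal/mol in electronic energy above the reactant at its lowest located minimum at ωB97X-D/6-311+G(d,p)//B3LYP-D3(BJ)/def2-SVP in the gas phase. The fourth gives a barrier of 45.0 kcal/mol in electronic energy above the reactant at its lowest located minimum at PBE0-D3(BJ)/def2-TZVP//B3LYP-D3(BJ)/def2-SVP in the gas phase.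

Now the far end of the step, with the ring product and dihydrogen as separate molecules. The geometry's own level has a reaction energy in electronic energy between the separate, relaxed molecules of the two sides at B3LYP-D3(BJ)/def2-SVP in the gas phase that comes to 5.9 kcal/mol. The pair with the shared basis set has a reaction energy in electronic energy between the separate, relaxed molecules of the two sides at B3LYP/6-31G(d)//B3LYP-D3(BJ)/def2-SVP in the gas phase that comes to 5.8 kcal/mol, and then a reaction energy in electronic energy between the separate, relaxed molecules of the two sides at M06-2X/6-31G(d)//B3LYP-D3(BJ)/def2-SVP in the gas phase that comes to 8.8 kcal/mol. The third single point has a reaction energy in electronic energy between the separate, relaxed molecules of the two sides at ωB97X-D/6-311+G(d,p)//B3LYP-D3(BJ)/def2-SVP in the gas phase that comes to 9.5 kcal/mol. The fourth has a reaction energy in electronic energy between the separate, relaxed molecules of the two sides at PBE0-D3(BJ)/def2-TZVP//B3LYP-D3(BJ)/def2-SVP in the gas phase that comes to 8.5 kcal/mol.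

How far does each of the four barriers stand from the one at the geometry's own level? The levels come in the same order as before, beginning with the pair that shares a basis set. Set against B3LYP-D3(BJ)/def2-SVP, B3LYP/6-31G(d)//B3LYP-D3(BJ)/def2-SVP raises the barrier, counted from the reactant at its lowest located minimum, by 4.3 kcal/mol, both in electronic energy in the gas phase. For the second of the pair, set against B3LYP-D3(BJ)/def2-SVP, M06-2X/6-31G(d)//B3LYP-D3(BJ)/def2-SVP raises the barrier, counted from the reactant at its lowest located minimum, by 4.6 kcal/mol, both in electronic energy in the gas phase. For the third single point, set against B3LYP-D3(BJ)/def2-SVP, ωB97X-D/6-311+G(d,p)//B3LYP-D3(BJ)/def2-SVP raises the barrier, counted from the reactant at its lowest located minimum, by 4.2 kcal/mol, both in electronic energy in the gas phase. For the fourth, set against B3LYP-D3(BJ)/def2-SVP, PBE0-D3(BJ)/def2-TZVP//B3LYP-D3(BJ)/def2-SVP moves the barrier, counted from the reactant at its lowest located minimum, by 0.6 kcal/mol, which counts as about the same, both in electronic energy in the gas phase.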